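`CC(=O)[N-:9][N+:1](C)=[CH2:4].O=C[CH:3]=[CH2:7]`

The bonds to be made and broken here go by the atom labels N1, N9, C3, C4 and C7 in `CC(=O)[N-:9][N+:1](C)=[CH2:4].O=C[CH:3]=[CH2:7]>>CC(=O)[N:9]1[N:1](C)[CH2:4][C@H:3](C=O)[CH2:7]1`. As drawn, from left to right, this step is a 1,3-dipolar cycloaddition of an azomethine imine to an alkene. On the left stand two molecules. The azomethine imine `[CH2:4]=[N+:1](C)[N-:9]C(C)=O` has a positive formal charge on N1 and a negative formal charge on N9, and its end carbon C4 is a methylene group joined to N1 by a double bond. N1 carries a methyl group, and N9 carries an acetyl group. The alkene `[CH2:7]=[CH:3]C=O` has C3 and C7 joined by its double bond; C3 bears a formyl group, and C7 is a methylene end. On the right stands one molecule, `CC(=O)[N:9]1[CH2:7][C@@H:3](C=O)[CH2:4][N:1]1C`, with no formal charges. C4-C3 forms between the methylene carbon of the azomethine imine and the formyl-bearing carbon of the alkene. N9-C7 forms between the acetyl-bearing nitrogen and the methylene end of the alkene. C4-N1 drops to a single bond, and C3-C7 drops to a single bond. The two new bonds close a five-membered ring of N9, N1, C4, C3 and C7. C3 is a stereocentre in the product, drawn with one configuration. The class is one in which two molecules become one; the two reaction energies told here are taken between the separate, relaxed molecules of the two sides, as the product side's energy less the reactant side's; the level is B3LYP-D3(BJ)/def2-SVP in the gas phase, for geometries and harmonic frequencies too. In electronic energy the reaction energy is -44.8 kcal/mol, with zero-point energy -40.3 kcal/mol: this step's correction comes to +4.5 kcal/mol. The correction is a change in zero-point energy, the energy that every vibration keeps even at absolute zero: one molecule made from two has more vibrations than the two had together. Over all 22,029 computed steps in which two molecules become one, whatever their class, none larger than 28 non-hydrogen atoms, the corrections centre on a median of +4.5 kcal/mol, with four in five between +3.4 kcal/mol and +5.6 kcal/mol; where no class is known, add 4.5 kcal/mol to the electronic reaction energy and keep a margin of 1.1 kcal/mol. That margin comes from the classes counted, most of them cycloadditions, and holds less often outside them. The 238 steps counted for this class have their median correction at +4.7 kcal/mol, and four in five of the corrections lie between +4.3 kcal/mol and +5.1 kcal/mol; the step told here stands inside that range. The reaction energy with zero-point energy of a further step of this class is estimated by its electronic reaction energy plus 4.7 kcal/mol, the margin being 0.4 kcal/mol, as far as that range reaches from the median; a margin here is on the correction alone, not on the reaction energy's own accuracy. On this step the rule by the count of molecules gives -40.3 kcal/mol, which is the computed value to the tenth. The class's rule on this step: -44.8 kcal/mol plus 4.7 kcal/mol gives -40.1 kcal/mol, 0.2 kcal/mol from the computed -40.3 kcal/mol, inside the class's margin of 0.4 kcal/mol; the nearer estimate is the coarser one.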